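`C[C:2](=[S:6])[O:1][c:4]1ccccc1-c1ccccc1Cl`

Two bonds are at stake today, C4-S6 and C4-O1, and you can read them straight off the drawing: `C[C:2](=[S:6])[O:1][c:4]1ccccc1-c1ccccc1Cl>>C[C:2]([S:6][c:4]1ccccc1-c1ccccc1Cl)=[O:1]`. The step drawn here, read from left to right, is a 1,3 shift of an aryl group from oxygen to sulfur in O-aryl thiono compounds. What do you see when you compare the two sides? C4-S6 forms and C4-O1 breaks. C4 is a carbon of the oxygen-bearing ring, and S6 is the sulfur on C2. Now look at C2 itself: O1-C2 rises to a double bond and C2-S6 drops to a single bond. The methyl group and the ring with the chlorine keep their bonds as drawn.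

Where do the structures come from? The saddle point and the minima on both sides were optimised at B3LYP-D3(BJ)/def2-SVP in the gas phase, and every other level you meet here is a single point on those geometries. So what is open? How high is the barrier, what does the reaction energy come to, and how far do the two numbers differ from level to level?

You need the convention for the numbers: unless something else is named, an energy here is an electronic energy at B3LYP-D3(BJ)/def2-SVP in the gas phase and a barrier is counted from the reactant at its lowest located minimum. Start with the level of the geometries. For the passage of C4 from O1 to S6, the calculation finds a 41.7 kcal/mol barrier at B3LYP-D3(BJ)/def2-SVP in the gas phase, in electronic energy, above the reactant at its lowest located minimum. The reaction as a whole comes to a -10.5 kcal/mol reaction energy at B3LYP-D3(BJ)/def2-SVP in the gas phase, in electronic energy, between the reactant and the product, each at its lowest located minimum.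

Now take the other levels, one functional after another. What does B3LYP/6-31G(d) give? Its answer for the step is a 41.5 kcal/mol barrier at B3LYP/6-31G(d)//B3LYP-D3(BJ)/def2-SVP in the gas phase, in electronic energy, above the reactant at its lowest located minimum. For the whole reaction you read a -9.4 kcal/mol reaction energy at B3LYP/6-31G(d)//B3LYP-D3(BJ)/def2-SVP in the gas phase, in electronic energy, between the reactant and the product, each at its lowest located minimum. In electronic energy in the gas phase, the change from B3LYP-D3(BJ)/def2-SVP to B3LYP/6-31G(d)//B3LYP-D3(BJ)/def2-SVP moves the barrier, counted from the reactant at its lowest located minimum, by 0.2 kcal/mol: the two values count as about the same.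

Next comes PBE0-D3(BJ)/def2-SVP, a different functional on the same basis set. The step has a 42.7 kcal/mol barrier at PBE0-D3(BJ)/def2-SVP//B3LYP-D3(BJ)/def2-SVP in the gas phase, in electronic energy, above the reactant at its lowest located minimum. The reaction has a -10.8 kcal/mol reaction energy at PBE0-D3(BJ)/def2-SVP//B3LYP-D3(BJ)/def2-SVP in the gas phase, in electronic energy, between the reactant and the product, each at its lowest located minimum. In electronic energy in the gas phase, the change from B3LYP-D3(BJ)/def2-SVP to PBE0-D3(BJ)/def2-SVP//B3LYP-D3(BJ)/def2-SVP moves the barrier, counted from the reactant at its lowest located minimum, by 1.0 kcal/mol: the two values count as about the same.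

What about M06-2X? Take its two basis sets in turn, beginning with M06-2X/6-31G(d). Here the step has a 47.9 kcal/mol barrier at M06-2X/6-31G(d)//B3LYP-D3(BJ)/def2-SVP in the gas phase, in electronic energy, above the reactant at its lowest located minimum. The reaction comes to a -7.8 kcal/mol reaction energy at M06-2X/6-31G(d)//B3LYP-D3(BJ)/def2-SVP in the gas phase, in electronic energy, between the reactant and the product, each at its lowest located minimum. In electronic energy in the gas phase, the change from B3LYP-D3(BJ)/def2-SVP to M06-2X/6-31G(d)//B3LYP-D3(BJ)/def2-SVP raises the barrier, counted from the reactant at its lowest located minimum, by 6.2 kcal/mol.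

Then you turn to M06-2X/def2-TZVP. The step now has a 46.6 kcal/mol barrier at M06-2X/def2-TZVP//B3LYP-D3(BJ)/def2-SVP in the gas phase, in electronic energy, above the reactant at its lowest located minimum. The reaction comes to a -10.5 kcal/mol reaction energy at M06-2X/def2-TZVP//B3LYP-D3(BJ)/def2-SVP in the gas phase, in electronic energy, between the reactant and the product, each at its lowest located minimum. In electronic energy in the gas phase, the change from B3LYP-D3(BJ)/def2-SVP to M06-2X/def2-TZVP//B3LYP-D3(BJ)/def2-SVP raises the barrier, counted from the reactant at its lowest located minimum, by 4.9 kcal/mol.

One level remains, ωB97M-V/def2-TZVP. For the step you find a 43.6 kcal/mol barrier at ωB97M-V/def2-TZVP//B3LYP-D3(BJ)/def2-SVP in the gas phase, in electronic energy, above the reactant at its lowest located minimum. For the reaction you find a -12.1 kcal/mol reaction energy at ωB97M-V/def2-TZVP//B3LYP-D3(BJ)/def2-SVP in the gas phase, in electronic energy, between the reactant and the product, each at its lowest located minimum. In electronic energy in the gas phase, the change from B3LYP-D3(BJ)/def2-SVP to ωB97M-V/def2-TZVP//B3LYP-D3(BJ)/def2-SVP raises the barrier, counted from the reactant at its lowest located minimum, by 1.9 kcal/mol.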